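`C[CH:4]=[N+:7]=[N-:3].C[Si](C)(C)CC[C:2]#[CH:8]`

We put a ring of five atoms on the board: C4, N7 and N3 come from the diazo compound, C8 and C2 from the alkyne. The whole reaction as drawn is `C[CH:4]=[N+:7]=[N-:3].C[Si](C)(C)CC[C:2]#[CH:8]>>C[Si](C)(C)CC[C:2]1=[CH:8][N:3]=[N:7][C@H:4]1C`. The step drawn here, read from left to right, is a 1,3-dipolar cycloaddition of a diazo compound to an alkyne.

Let us read the drawing slowly. On the left, C4 carries a methyl group and one hydrogen, and it is joined to N7, which is joined in turn to the terminal nitrogen N3. In the alkyne, C8 is the terminal carbon and bears one hydrogen, while C2 bears the chain of two methylene groups that ends in the trimethylsilyl group. On the right we can go round the ring atom by atom: C2 to C8, C8 to N3, N3 to N7, N7 to C4, and C4 back to C2. Two bonds form, C4-C2 and N3-C8, and these close the ring. Notice which ends pair up: the carbon of the diazo compound meets the inner alkyne carbon, and the terminal nitrogen meets the terminal carbon. That places the methyl group and the silyl chain on neighbouring ring atoms, C4 and C2. N7 gains no new partner and stays between C4 and N3. C4-N7 is drawn double on the left and single on the right: it drops to a single bond. C2-C8 is drawn triple on the left and double on the right.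

Now we fix our terms for the numbers. The level is B3LYP-D3(BJ)/def2-SVP in the gas phase, the energies are given in electronic energy and a barrier is counted from the complex of the two partners, unless something else is named. The charges are IAO charges and the bond orders are of Wiberg's kind, in the IAO basis.

We follow the path from the reactant end, and the pairs to watch are C4 with C2 and N3 with C8. At 25% of the stretch of the path in which the bonds change, the electronic energy at B3LYP-D3(BJ)/def2-SVP in the gas phase is 16.0 kcal/mol above the complex of the two partners, with C4-C2 at 2.35 Å (bond order 0.22), N3-C8 at 2.38 Å (0.19).

Where does the transition state lie? The transition state lies at 31% of the stretch of the path in which the bonds change.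

How high is the climb to it? The calculation puts it at a 16.6 kcal/mol barrier at B3LYP-D3(BJ)/def2-SVP in the gas phase, in electronic energy, above the complex of the two partners, and beside that stands an 18.7 kcal/mol barrier at ωB97M-V/def2-TZVP//B3LYP-D3(BJ)/def2-SVP in the gas phase, in electronic energy, above the complex of the two partners.

How far have the forming bonds come at that saddle point? At the transition state the two forming bonds stand, on average, at 26% of their change in bond order; under 40% counts as early and over 60% as late, so it is early; the per cent of the stretch measures something else, the place on the way.

Along the path the bonds change in one stage.

We return to C4-C2 and N3-C8 on the other side of the barrier, reading both beside the energy. At 99% of the stretch of the path in which the bonds change, the electronic energy at B3LYP-D3(BJ)/def2-SVP in the gas phase is 41.8 kcal/mol below the complex of the two partners, with C4-C2 at 1.55 Å (bond order 0.98), N3-C8 at 1.55 Å (1.02).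

The path goes on beyond the point at 99% of that stretch: the energy there is still 10.5 kcal/mol above the minimum at the product end of the path. For the step, the calculation gives a reaction energy of -52.3 kcal/mol at B3LYP-D3(BJ)/def2-SVP in the gas phase, in electronic energy, between the minima at the two ends of the path.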